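Start with the groups on the reacting atoms, and for that you need the reaction as drawn: `C/[CH:9]=[CH:5]/[CH:7]=[CH:3]/Cl.N#C[C:4]#[CH:6]>>C[C@@H:9]1[CH:5]=[CH:7][C@H:3](Cl)[CH:6]=[C:4]1C#N`. As drawn, from left to right, this step is a Diels-Alder reaction with an alkyne as the dienophile. What does each molecule bring? The diene is an open chain of five carbons with two conjugated double bonds, C9-C5 and C7-C3. Its two ends are C9 and C3. C9 carries a methyl group and one hydrogen, and C3 carries a chlorine atom and one hydrogen. The inner atoms C5 and C7 carry one hydrogen each, and a single bond joins them. The alkyne has three carbons, and its reacting part is the triple bond C4-C6. C4 carries the cyano group, and C6 carries one hydrogen. Which end meets which? C9 bonds to C4, and C3 bonds to C6. The carbon with the methyl group therefore joins the carbon with the cyano group, and the carbon with the chlorine joins the alkyne carbon with the hydrogen. Two bonds form, C9-C4 and C3-C6, and no bond breaks. Four existing bonds change their order. C5-C7 rises to a double bond. C9-C5 drops to a single bond, and so does C7-C3. C4-C6 drops from a triple to a double bond. At the saddle point, the reacting atoms form a ring of six atoms. And what is new in the product? It has a six-membered carbon ring with double bonds at C5-C7 and C4-C6, and C9 and C3 are now drawn as stereocentres, bearing the methyl group and the chlorine atom. Geometries from B3LYP-D3(BJ)/def2-SVP; on them electronic energies in the gas phase, barriers from the separated molecules. Between B3LYP-D3(BJ)/def2-SVP and ωB97M-V/def2-TZVP this step's barrier moves by +7.5 kcal/mol: from 11.2 kcal/mol to 18.7 kcal/mol. In its class, 78 steps computed alike, the same change comes to +5.5 kcal/mol in the median and to between +3.9 kcal/mol and +7.8 kcal/mol in eight of ten: this step lies inside that span. The barrier at B3LYP-D3(BJ)/def2-SVP with the class's median added came within 2.3 kcal/mol of the barrier at ωB97M-V/def2-TZVP in eight of ten or more of these steps: allow for as much on a next step of the class. For this step the sum is 16.7 kcal/mol and the barrier at ωB97M-V/def2-TZVP 18.7 kcal/mol: 2.0 kcal/mol apart, within the allowance.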